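The bonds to be made and broken stand in the reaction `C[C:6](C)=[CH:1]C(F)F.CC(C)[C:8](=[O:7])[O:2][OH:5]>>C[C:6]1(C)[C@H:1](C(F)F)[O:5]1.CC(C)[C:8]([OH:7])=[O:2]`: C6-O5, C1-O5 and H5-O7 form, while O5-H5 and O5-O2 break. The step drawn here, read from left to right, is an epoxidation of an alkene by a peracid (the Prilezhaev reaction). The oxygen O5 leaves the peracid `CC(C)[C:8](=[O:7])[O:2][OH:5]` and bonds to both alkene carbons of `C[C:6](C)=[CH:1]C(F)F`: C6, which carries two methyl groups, and C1, which carries a hydrogen and the difluoromethyl group. C6-C1 drops to a single bond, and the ring in `C[C:6]1(C)[O:5][C@H:1]1C(F)F` has three atoms, O5, C6 and C1. H5 moves from O5 to O7 in the same step. On the other side, C8-O7 drops to a single bond and O2-C8 rises to a double bond, which leaves the acid `CC(C)[C:8](=[O:2])[OH:7]` with the former H5 on O7. The saddle point and the minima on both sides were optimised at B3LYP-D3(BJ)/def2-SVP, and every other level here is a single point on those structures. How high does the saddle point stand above the separated molecules? How far does that number differ from one level to the next, and how far does the energy between the two sides?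

Here the level is B3LYP-D3(BJ)/def2-SVP in the gas phase, energies are told in electronic energy and a barrier is measured from the separated molecules, save where something else is named. The first single point keeps the functional of the geometry's level and takes another basis set. Set against B3LYP-D3(BJ)/def2-SVP, B3LYP-D3(BJ)/def2-TZVP//B3LYP-D3(BJ)/def2-SVP raises the barrier, counted from the separated molecules, by 3.0 kcal/mol; both barriers are in electronic energy in the gas phase. The second keeps the basis set and takes another functional. Set against B3LYP-D3(BJ)/def2-SVP, PBE0-D3(BJ)/def2-SVP//B3LYP-D3(BJ)/def2-SVP raises the barrier, counted from the separated molecules, by 3.7 kcal/mol; both barriers are in electronic energy in the gas phase. The third differs from the geometry's level in both functional and basis set. Set against B3LYP-D3(BJ)/def2-SVP, ωB97X-D/6-311+G(d,p)//B3LYP-D3(BJ)/def2-SVP raises the barrier, counted from the separated molecules, by 9.6 kcal/mol; both barriers are in electronic energy in the gas phase. What are the barriers themselves? With the saddle point and the minima on both sides kept as optimised at B3LYP-D3(BJ)/def2-SVP, the barrier in electronic energy above the separated molecules in the gas phase comes to 10.3 kcal/mol at B3LYP-D3(BJ)/def2-SVP, 13.3 kcal/mol at B3LYP-D3(BJ)/def2-TZVP, 14.0 kcal/mol at PBE0-D3(BJ)/def2-SVP and 19.9 kcal/mol at ωB97X-D/6-311+G(d,p).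

Now the two ends of the step, each molecule separate and relaxed. For the step as drawn, the calculation finds a -50.1 kcal/mol reaction energy at B3LYP-D3(BJ)/def2-SVP in the gas phase, in electronic energy, between the separate, relaxed molecules of the two sides. With the other basis set, the step has a -46.0 kcal/mol reaction energy at B3LYP-D3(BJ)/def2-TZVP//B3LYP-D3(BJ)/def2-SVP in the gas phase, in electronic energy, between the separate, relaxed molecules of the two sides. With the other functional, it has a -55.2 kcal/mol reaction energy at PBE0-D3(BJ)/def2-SVP//B3LYP-D3(BJ)/def2-SVP in the gas phase, in electronic energy, between the separate, relaxed molecules of the two sides. With both exchanged, the step has a -53.5 kcal/mol reaction energy at ωB97X-D/6-311+G(d,p)//B3LYP-D3(BJ)/def2-SVP in the gas phase, in electronic energy, between the separate, relaxed molecules of the two sides.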